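Note to self, starting from the drawing. The six-membered ring of `C[C:8]1=[CH:6][CH:1]=[C:7](C(F)(F)F)[CH2:12][CH2:9]1` holds a methyl group on C8 and a trifluoromethyl group on C7. The two saturated ring carbons are C9 and C12, bonded to each other. C9 is the neighbour of the methyl-bearing C8, and C12 is the neighbour of the trifluoromethyl-bearing C7. The named hydrogens are H9 on C9 and H12 on C12. The partner, `[CH2:10]=[CH2:4]`, carries no substituent on C10 or C4.

The whole step as drawn: `C[C:8]1=[CH:6][CH:1]=[C:7](C(F)(F)F)[CH2:12][CH2:9]1.[CH2:10]=[CH2:4]>>C[c:8]1[cH:6][cH:1][c:7](C(F)(F)F)[cH:12][cH:9]1.[CH3:10][CH3:4]`

As drawn, from left to right, this step is a transfer of two hydrogens from a dihydroarene to an alkene, drawn as one step.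

Reading the two sides against each other: H12-C10 and H9-C4 form, H12-C12 and C9-H9 break, and C10-C4 drops to a single bond. The ring comes out as `Cc1ccc(C(F)(F)F)cc1`, with the methyl and trifluoromethyl groups para to each other, and the alkene comes out as ethane.

The saddle point and the minima on both sides were optimised at B3LYP-D3(BJ)/def2-SVP in the gas phase. Every other level here is a single point on those same structures. How high is the barrier at the geometry's own level? How far does that number differ at each of the others? Unless the sentence names something else, read every energy as electronic energy at B3LYP-D3(BJ)/def2-SVP in the gas phase and every barrier as measured from the separated molecules.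

Shifts get noted ahead of the barriers themselves. Start with the level that keeps the functional and swaps the basis set. In electronic energy in the gas phase, the change from B3LYP-D3(BJ)/def2-SVP to B3LYP-D3(BJ)/6-31G(d)//B3LYP-D3(BJ)/def2-SVP raises the barrier, counted from the separated molecules, by 1.9 kcal/mol. Two levels remain, each with a different functional and a different basis set from the geometry's own. Take ωB97M-V/def2-TZVP next. In electronic energy in the gas phase, the change from B3LYP-D3(BJ)/def2-SVP to ωB97M-V/def2-TZVP//B3LYP-D3(BJ)/def2-SVP raises the barrier, counted from the separated molecules, by 11.1 kcal/mol. Then comes ωB97X-D/def2-TZVP. In electronic energy in the gas phase, the change from B3LYP-D3(BJ)/def2-SVP to ωB97X-D/def2-TZVP//B3LYP-D3(BJ)/def2-SVP raises the barrier, counted from the separated molecules, by 8.2 kcal/mol.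

Now the barriers, in the same order, with the geometry's own level as the anchor. The anchor entry for this saddle point is a 22.7 kcal/mol barrier in electronic energy above the separated molecules at B3LYP-D3(BJ)/def2-SVP in the gas phase. The first single point has a 24.6 kcal/mol barrier in electronic energy above the separated molecules at B3LYP-D3(BJ)/6-31G(d)//B3LYP-D3(BJ)/def2-SVP in the gas phase. For the second, the calculation finds a 33.8 kcal/mol barrier in electronic energy above the separated molecules at ωB97M-V/def2-TZVP//B3LYP-D3(BJ)/def2-SVP in the gas phase. The third entry is a 30.9 kcal/mol barrier in electronic energy above the separated molecules at ωB97X-D/def2-TZVP//B3LYP-D3(BJ)/def2-SVP in the gas phase.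

The two sides of the step need an entry of their own, with the same levels in the same order. The geometry's own level assigns the step a reaction energy of -39.3 kcal/mol in electronic energy between the separate, relaxed molecules of the two sides at B3LYP-D3(BJ)/def2-SVP in the gas phase. The first single point has a reaction energy of -40.6 kcal/mol in electronic energy between the separate, relaxed molecules of the two sides at B3LYP-D3(BJ)/6-31G(d)//B3LYP-D3(BJ)/def2-SVP in the gas phase. The second comes out with a reaction energy of -36.4 kcal/mol in electronic energy between the separate, relaxed molecules of the two sides at ωB97M-V/def2-TZVP//B3LYP-D3(BJ)/def2-SVP in the gas phase. The third entry is a reaction energy of -37.5 kcal/mol in electronic energy between the separate, relaxed molecules of the two sides at ωB97X-D/def2-TZVP//B3LYP-D3(BJ)/def2-SVP in the gas phase.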